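Read as drawn, `C1CC[CH:5]=[N+:7]([O-:1])C1.C[N:3]=[CH2:8]>>C[N:3]1[O:1][N:7]2CCCC[C@@H:5]2[CH2:8]1` has a methyl group on N3 and two hydrogens on C8, one hydrogen and a ring methylene on C5, and a formal negative charge on O1 beside a formal positive charge on N7.

The step drawn here, read from left to right, is a 1,3-dipolar cycloaddition of a nitrone to an imine. This way round is one of two ways in which these two partners could add; calculation alone does not settle which way such partners take in an experiment.

What stands on each side? On the left are two molecules: the nitrone `[O-:1][N+:7]1=[CH:5]CCCC1`, a six-membered ring with a double bond between C5 and N7, and the imine `[CH2:8]=[N:3]C`, with a double bond between C8 and N3. On the right is one molecule, `C[N:3]1[CH2:8][C@H:5]2CCCC[N:7]2[O:1]1`, which has two rings sharing the bond between C5 and N7. The six-membered ring of the nitrone is one of them. The other is a new five-membered ring that runs N3, O1, N7, C5, C8.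

Which bonds are new? Two bonds form. C5-C8 joins the ring carbon of the nitrone to the methylene end of the imine, and O1-N3 joins the oxygen of the nitrone to the nitrogen of the imine.

What becomes of the double bonds? C5-N7 drops to a single bond, and C8-N3 drops to a single bond.

What is left at the reacting atoms? The product as drawn carries no formal charge on O1 or N7. C5 is now a stereocentre, drawn in a single configuration.

The class is one in which two molecules become one; for both reaction energies the reactant side's energy is taken off the product side's: a difference between the separate, relaxed molecules of the two sides; everything here is at B3LYP-D3(BJ)/def2-SVP in the gas phase, the geometries and harmonic frequencies too; 298.15 K, every species an ideal gas at 1 atm. This step has an electronic reaction energy of -0.2 kcal/mol; in free energy it stands at 17.0 kcal/mol: a correction of +17.2 kcal/mol. The entropy term alone comes to +14.5 kcal/mol: the product is one molecule where two moved and turned freely, and that motion is now vibration; zero-point energy and thermal enthalpy make up the other +2.7 kcal/mol of the correction. Taking every class together, over 22,021 computed steps in which two molecules become one, none larger than 28 non-hydrogen atoms, the middle one of the corrections is +18.1 kcal/mol; four in five stay between +16.1 kcal/mol and +19.7 kcal/mol; so a step of no known class is estimated by its electronic reaction energy plus 18.1 kcal/mol, with 2.0 kcal/mol as the margin. That margin comes from the classes counted, most of them cycloadditions, and does not hold for every class: many steps that join two molecules add only about 15 kcal/mol. Within the class, over 73 counted steps, the correction has its median at +17.6 kcal/mol; +17.0 kcal/mol to +18.6 kcal/mol holds four of five; this step lies inside that range. The finer rule puts the reaction energy in free energy of a further step of the class at its electronic reaction energy plus 17.6 kcal/mol, margin 1.0 kcal/mol (how far that range reaches from its median); the two margins come from how far the corrections scatter; the error of the level itself is in neither. On this step, by the count of molecules alone, -0.2 kcal/mol plus 18.1 kcal/mol gives 17.9 kcal/mol, 0.9 kcal/mol from the computed 17.0 kcal/mol: inside the count's margin of 2.0 kcal/mol. The class's rule, worked likewise: -0.2 kcal/mol plus 17.6 kcal/mol gives 17.4 kcal/mol, 0.4 kcal/mol from the computed 17.0 kcal/mol, inside the class's margin of 1.0 kcal/mol; of the two the class's rule lands nearer.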